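`C[C:8]1=[C:5](CC#N)[C@H:4]2CC[C@@H:9]1[C:3]2=[O:2]`

A methyl group sits on C8 and a cyanomethyl group on C5, the two carbons of the ring double bond, and each of them has a bridgehead carbon beside it: `C[C:8]1=[C:5](CC#N)[C@H:4]2CC[C@@H:9]1[C:3]2=[O:2]>>C[C:8]1=[CH:9]CC[CH:4]=[C:5]1CC#N.[C-:3]#[O+:2]`. The step drawn here, read from left to right, is a cheletropic loss of carbon monoxide from a cyclic ketone to a diene.

The reactant is a bridged bicyclic ketone. Its six-membered carbon ring runs from C4 through C5, C8 and C9, then through two methylene groups back to C4. The ketone carbon C3 spans that ring as a one-carbon bridge, bonded to C4 and C9 and carrying O2. C4 and C9 are the bridgeheads, and each bears one hydrogen. C5 is bonded to C4, and C8 to C9, so the methyl and cyanomethyl groups stand on neighbouring carbons, each next to a different bridgehead. The cyano group sits one methylene away from C5, and no bond of that side chain changes as drawn. The two ring methylene groups are also unchanged as drawn.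

Two bonds break: C4-C3 and C9-C3. These are the two bonds that hold the bridge, so C3 and O2 come away as one small molecule. C3-O2, drawn double in the ketone, is drawn triple in carbon monoxide, with a formal negative charge on C3 and a formal positive charge on O2. The product ring keeps its six atoms and now carries a diene: C4-C5 rises to a double bond, C8-C9 rises to a double bond, and C5-C8 drops to a single bond between them. C4 and C9 each keep one hydrogen and now bear no bridge.

Electronic energies in the gas phase, barriers from the reactant at its lowest located minimum; both levels on geometries from B3LYP-D3(BJ)/def2-SVP. At M06-2X/def2-TZVP this step's barrier is 36.8 kcal/mol, at ωB97M-V/def2-TZVP 39.5 kcal/mol: a move by +2.7 kcal/mol. Eight of ten of the 378 steps of its class computed alike show a move between +2.0 kcal/mol and +2.7 kcal/mol, with a median of +2.4 kcal/mol: this step lies at the upper edge of that span. For a next step of this class computed alike: add the class's median to the barrier at M06-2X/def2-TZVP and allow for 0.4 kcal/mol: so near the sum came to the barrier at ωB97M-V/def2-TZVP in eight of ten or more of these steps. On this step itself 36.8 kcal/mol with the median added gives 39.2 kcal/mol, 0.3 kcal/mol from the 39.5 kcal/mol at ωB97M-V/def2-TZVP: within that allowance.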